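`O=[N+]([O-])/[CH:6]=[CH:9]/[CH:8]=[CH2:3].CNC(=O)[CH:4]=[CH2:5]>>CNC(=O)[C@@H:4]1[CH2:3][CH:8]=[CH:9][C@@H:6]([N+](=O)[O-])[CH2:5]1`

`O=[N+]([O-])/[CH:6]=[CH:9]/[CH:8]=[CH2:3].O=C[CH:4]=[CH2:5]>>O=C[C@H:4]1[CH2:3][CH:8]=[CH:9][C@H:6]([N+](=O)[O-])[CH2:5]1`

Read from left to right, both reactions drawn here are of one class: each is a Diels-Alder reaction.

The one change between the two structures lies on C4 of the alkene partner. In the methylcarbamoyl member this partner is an acrylamide with a methyl group on its nitrogen; in the formyl member it is propenal. Each group is joined through its carbonyl carbon directly to C4, an atom at which a new bond forms, and the changed group therefore sits on a reacting atom. The other molecule is identical in both reactions: a butadiene with the carbon chain C3, C8, C9, C6, drawn with double bonds C3-C8 and C9-C6, and with a nitro group on the terminal carbon C6. In both reactions two new carbon-carbon bonds form: C3-C4 joins the unsubstituted diene end to the substituted alkene carbon, and C6-C5 joins the nitro-bearing end to the methylene end of the alkene. C3-C8, C9-C6 and C4-C5 each drops to a single bond, C8-C9 rises to a double bond, and none of the drawn bonds breaks outright. Each product is a cyclohexene, a six-membered carbon ring with its double bond at C8-C9, the nitro group on C6 and the changed group on C4; C5 links those two substituted carbons.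

For either member a barrier is the height above the separated molecules; no structure is optimised anew for either level: the geometries are those of B3LYP-D3(BJ)/def2-SVP; electronic energy and the gas phase apply to every barrier here; at 1.0 kcal/mol or less a gap counts as too close to call. The members are compared by their exo transition states, and the endo ones are left out. The methylcarbamoyl member comes to a barrier of 9.8 kcal/mol at B3LYP-D3(BJ)/def2-SVP, the formyl member to one of 11.0 kcal/mol; the methylcarbamoyl member's is the lower by 1.2 kcal/mol. At ωB97M-V/def2-TZVP the calculation gives 16.3 kcal/mol for the methylcarbamoyl member and 17.9 kcal/mol for the formyl member; the gap is 1.6 kcal/mol, and the lower barrier is the methylcarbamoyl member's. Going from B3LYP-D3(BJ)/def2-SVP to ωB97M-V/def2-TZVP, the barrier of the methylcarbamoyl member moves by +6.5 kcal/mol, that of the formyl member by +6.9 kcal/mol; the gap between the two, counted as the formyl member's barrier less the methylcarbamoyl member's, changes from +1.2 kcal/mol to +1.6 kcal/mol, by 0.4 kcal/mol. Among 3,504 counted pairs that 3,747 reactions of the class form, barriers move by 6.8 kcal/mol in the median, gaps by 0.4 kcal/mol, each taken without its sign; in eight of ten pairs the gap moves by 0.8 kcal/mol at most; where the gap is called at B3LYP-D3(BJ)/def2-SVP, in 2,050 pairs, the order holds at ωB97M-V/def2-TZVP in 1,708, turns in 3 and is too close to call in 339; this pair is among those counted. If a further pair of this class is in question, take the gap at B3LYP-D3(BJ)/def2-SVP as the estimate of the gap at ωB97M-V/def2-TZVP, usually to within 0.8 kcal/mol; against a gap's 0.4 kcal/mol, a barrier's own median move is 6.8 kcal/mol: twice as much or more; what is counted is what the change of level does to a pair's gap, not the error of either level. With 0.4 kcal/mol, the move of this pair's gap lies within the allowance of 0.8 kcal/mol; the pair's order holds: the methylcarbamoyl member has the lower barrier at B3LYP-D3(BJ)/def2-SVP and at ωB97M-V/def2-TZVP.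

How often such an estimate holds was counted on some computed cases of the class; for further cases it may hold less often.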